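The bonds to be made and broken are read from the labelled atoms of `CC(C)[C:4]#[N+:5][O-:7].CS[CH:8]=[CH2:9]>>CS[C@@H:8]1[O:7][N:5]=[C:4](C(C)C)[CH2:9]1`. The step drawn here, read from left to right, is a 1,3-dipolar cycloaddition of a nitrile oxide to an alkene. Two bonds form, C4-C9 and O7-C8, and no bond breaks outright. The nitrile oxide `CC(C)[C:4]#[N+:5][O-:7]` is a chain of three atoms, C4, N5 and O7. C4 carries an isopropyl group and is triply bonded to N5. N5 bears a formal positive charge, and O7, joined to N5 by a single bond, bears a formal negative charge. The alkene `[CH2:9]=[CH:8]SC` is methyl vinyl sulfide, with its double bond between C8 and C9. C8 bears one hydrogen and a sulfur atom that carries a methyl group, and C9 is the methylene end with two hydrogens. In the pairing as drawn, the methylene end C9 joins C4, the carbon with the isopropyl group, and C8, the carbon with the sulfur atom, joins O7. C4-N5 drops to a double bond, and C9-C8 drops to a single bond. The formal charges on N5 and O7 are absent from the drawn product. The product `CS[C@H:8]1[CH2:9][C:4](C(C)C)=[N:5][O:7]1` has one new ring, running through C4, N5, O7, C8 and C9. In it, C8 bears O7, the sulfur atom, one hydrogen and C9, and is drawn as a single stereocentre; C9 is a ring methylene between C8 and C4; and C4 bears the isopropyl group. In this class two molecules meet at the saddle point; level, geometries and harmonic frequencies: B3LYP-D3(BJ)/def2-SVP, gas phase; both barriers count from the separated molecules. The energy that vibrations keep at absolute zero, the zero-point energy, differs between starting point and saddle point: that difference is added. The barrier goes from 5.5 kcal/mol in electronic energy to 6.4 kcal/mol with zero-point energy: by +0.9 kcal/mol. In the 1,460 reactions counted for this class the median correction is +0.8 kcal/mol, four in five from +0.2 kcal/mol to +1.2 kcal/mol. For a further reaction of the class: its electronic barrier plus 0.8 kcal/mol, margin 0.6 kcal/mol: enough in at least four of five counted reactions. Here: 6.3 kcal/mol by the sum, 6.4 kcal/mol by the calculation: 0.1 kcal/mol apart, inside the margin.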